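I start with what is drawn. The three-atom partner `[CH:2]#[N+:4][NH-:3]` runs from carbon C2 through the positive N4 to the negative N3, and both ends carry a hydrogen. The alkene partner `CC(=O)N(C)[C:8](C)=[CH2:5]` has a bare methylene end, C5. Its other carbon, C8, carries a methyl group and the nitrogen of an N-methyl acetamide group. In the product `CC(=O)N(C)[C@:8]1(C)[CH:2]=[N:4][NH:3][CH2:5]1` I find C2-C8 and N3-C5 as the two new bonds. The reacting atoms form a ring of five atoms at the transition state. C8 ends up with four non-hydrogen neighbours.

How high should the climb be? The forecaster reasoned that the amide nitrogen pushes electron density toward the methylene end, so that this end would normally go to the dipole carbon. It judged the pairing asked about to be the electronically poorer one, and it thought the approach to the substituted carbon would cost extra. The forecaster argued that the unsubstituted dipole is very reactive, which should keep the climb in check. For the reaction energy it expected a strong release from trading a pi bond and a high-energy dipole for two sigma bonds. It thought the new quaternary centre and the lost enamide conjugation would take a little back.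

Now I need a convention: barriers are counted from the separated molecules; unless something else is named they are given in electronic energy, in the gas phase, at ωB97M-V/def2-TZVP//B3LYP-D3(BJ)/def2-SVP. On that footing the saddle point shows a barrier in electronic energy above the separated molecules at ωB97M-V/def2-TZVP//B3LYP-D3(BJ)/def2-SVP in the gas phase that comes to 12.9 kcal/mol. On the height, the blind forecast of 16.0 kcal/mol for the barrier in electronic energy above the separated molecules at ωB97M-V/def2-TZVP//B3LYP-D3(BJ)/def2-SVP in the gas phase came out 3.1 kcal/mol too high. The product side closes with a -62.8 kcal/mol reaction energy in electronic energy between the separate, relaxed molecules of the two sides at ωB97M-V/def2-TZVP//B3LYP-D3(BJ)/def2-SVP in the gas phase. The blind forecast of -52.0 kcal/mol for the reaction energy in electronic energy between the separate, relaxed molecules of the two sides at ωB97M-V/def2-TZVP//B3LYP-D3(BJ)/def2-SVP in the gas phase came out 10.8 kcal/mol too high.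

I move through the kinds of energy. Zero-point energy is the vibrational energy a molecule keeps even in its lowest state. With it included, going from electronic energy to electronic energy with zero-point energy at B3LYP-D3(BJ)/def2-SVP in the gas phase raises the barrier, counted from the separated molecules, by 1.7 kcal/mol. One step on, going from electronic energy to enthalpy at B3LYP-D3(BJ)/def2-SVP in the gas phase moves the barrier, counted from the separated molecules, by 0.7 kcal/mol, which counts as about the same. Then comes the free energy, where I get a barrier in free energy (harmonic, 1 atm) above the separated molecules at ωB97M-V/def2-TZVP//B3LYP-D3(BJ)/def2-SVP in the gas phase that comes to 27.2 kcal/mol. Changing the low modes and the standard state, I arrive at a barrier in free energy (low modes after Grimme, 1 M) above the separated molecules at ωB97M-V/def2-TZVP//B3LYP-D3(BJ)/def2-SVP in the gas phase that comes to 25.3 kcal/mol.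

Last question: from where do I count? For the other starting point the calculation gives a barrier in electronic energy above the complex of the two partners at ωB97M-V/def2-TZVP//B3LYP-D3(BJ)/def2-SVP in the gas phase that comes to 16.9 kcal/mol.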